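`CSc1ccc([N:3]=[N+:9]=[N-:6])cc1.C[C:2]#[CH:1]`

Begin with the bonds to be made and broken, N3-C2 and N6-C1 among them, in this reaction as drawn: `CSc1ccc([N:3]=[N+:9]=[N-:6])cc1.C[C:2]#[CH:1]>>CSc1ccc(-[n:3]2[n:9][n:6][cH:1][c:2]2C)cc1`. As drawn, from left to right, this step is a 1,3-dipolar cycloaddition of an azide to an alkyne. What are you looking at on the left? The first molecule is an aryl azide: a benzene ring holds the chain of N3, N9 and N6 through N3, and the ring carbon para to that nitrogen bears a methylthio group. The second is propyne, where C1 is the terminal carbon with its hydrogen and C2 bears the methyl group. Which end goes to which? N3, the nitrogen on the benzene ring, forms its new bond to C2, and the terminal nitrogen N6 forms its new bond to C1. And what has to be broken? No bond comes apart in the drawing. The triple bond C2-C1 becomes a ring bond, as do N3-N9 and N9-N6, the two links of the azide chain. On the right you have a five-membered ring of three nitrogens and two carbons, with the aryl group on N3 and the methyl group on C2. Each barrier stands above the separated molecules; the level is B3LYP-D3(BJ)/def2-SVP throughout, and the kind of energy is electronic; the structures are the gas-phase ones throughout, and a solvent model is laid on them in single-point calculations. This step has a barrier of 16.1 kcal/mol in a conductor-like polarizable continuum model of acetonitrile and one of 15.0 kcal/mol in the SMD (solvation model based on density) continuum model of acetonitrile: the change of model shifts the barrier by -1.1 kcal/mol. Across the 465 steps counted in this class, the median of the shifts is -1.1 kcal/mol, and -1.3 kcal/mol to -0.8 kcal/mol is the span of eight in ten; this step belongs to those counted and lies within that span. If a further step of this class is in question, the class's rule gives that step's barrier in the SMD model of acetonitrile as the one in the conductor-like model of acetonitrile less 1.1 kcal/mol; the margin that goes with the estimate is 0.3 kcal/mol, the span's greatest distance from the median; the margin is on the shift alone, not on how true either model is. Put to this step, the rule gives 16.1 kcal/mol less 1.1 kcal/mol, or 15.0 kcal/mol: to the tenth the barrier computed in the SMD model of acetonitrile; without the 1.1 kcal/mol of the rule the gap is 1.1 kcal/mol.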